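`CC(C)(OC(F)(F)F)[C:1]#[CH:4].Cl[B:3](Cl)[Cl:2]>>CC(C)(OC(F)(F)F)/[C:1](=[CH:4]/[B:3](Cl)Cl)[Cl:2]`

`CCC(C)(C)[C:1]#[CH:4].Cl[B:3](Cl)[Cl:2]>>CCC(C)(C)/[C:1](=[CH:4]/[B:3](Cl)Cl)[Cl:2]`

Each of the two reactions drawn here, read from left to right, is a haloboration of an alkyne, boron and the halogen adding to one side over four centres.

Both reactions share one partner, boron trichloride, in which B3 carries three chlorine atoms, among them Cl2. Both also share the alkyne end: a terminal triple bond between C4, which bears the hydrogen, and C1, which is joined to a carbon bearing two methyl groups. The same bonds change in the two reactions: C4-B3 forms, C1-Cl2 forms, and B3-Cl2 breaks, while the triple bond C4-C1 becomes a double bond. The one group that differs stands on the carbon next to C1, as the third substituent beside the two methyl groups. In the trifluoromethoxy member it is a trifluoromethoxy group, attached through its oxygen atom; in the ethyl member it is an ethyl group, attached through its methylene carbon. This group sits on no reacting atom but on a neighbour of one: its attachment atom lies two bonds from C1. Each product is an alkene. C1 carries Cl2 and the unchanged carbon with its three substituents, and C4 carries the hydrogen and B3, which keeps two chlorine atoms. Cl2 and B3 stand on the same side of the double bond.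

Both kinds of energy rest on the geometries computed at B3LYP-D3(BJ)/def2-SVP, and the harmonic frequencies are computed there too; the level B3LYP-D3(BJ)/def2-SVP and the gas phase hold for every barrier here; which barrier is the lower is said only for gaps over 1.0 kcal/mol; the zero of both barriers is the separated molecules; the free energies are for 298.15 K, each molecule taken as an ideal gas at 1 atm; the free energy, unlike the electronic energy, counts that two separate molecules give up free motion to reach one saddle point.

In electronic energy the barrier is 10.8 kcal/mol for the trifluoromethoxy member and 3.9 kcal/mol for the ethyl member; between the two lies a gap of 6.9 kcal/mol, the ethyl member being the lower.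

The trifluoromethoxy member's barrier stands at 22.6 kcal/mol and the ethyl member's at 16.6 kcal/mol in free energy: the ethyl member has the lower one, by 6.0 kcal/mol.

With the change of the kind of energy the trifluoromethoxy member's barrier moves by +11.8 kcal/mol and the ethyl member's by +12.7 kcal/mol; the gap, the ethyl member's barrier less the trifluoromethoxy member's, goes from -6.9 kcal/mol to -6.0 kcal/mol: a move of 0.9 kcal/mol.

For the 35 pairs counted in this class, which 39 reactions make up, the median size of a barrier's move is 12.2 kcal/mol, that of a gap's move 0.5 kcal/mol; 1.0 kcal/mol or less holds for eight of ten gaps; where the gap is called in electronic energy, in 30 pairs, the order holds in free energy in 29, turns in none and is too close to call in 1; this pair is among those counted.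

When a further pair of the class is taken up, the gap in free energy is usually found within 1.0 kcal/mol of the gap in electronic energy; a barrier by itself moves by 12.2 kcal/mol in the median, at least twice as far as a gap (0.5 kcal/mol); what is counted is how the change of the kind of energy carries through a pair, not the error of the harmonic treatment.

Here the gap moves by 0.9 kcal/mol and so lies within the 1.0 kcal/mol that eight of ten keep; the ethyl member has the lower barrier in electronic energy and in free energy alike: the order holds.

How often such an estimate holds was counted on some computed cases of the class; for further cases it may hold less often.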